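The question is which bonds change in the step `C[C@@:6]1(c2ccccc2F)[CH:3]=[CH:8][CH2:7]1>>C/[C:6](c1ccccc1F)=[CH:3]/[CH:8]=[CH2:7]`, and how high its barrier is.

The bond to be broken is C6-C7, and the bonds to be made are two double bonds built on existing single bonds: C6-C3 rises to a double bond and C8-C7 rises to a double bond, while C3-C8 drops to a single bond. The reactant `C[C@@:6]1(c2ccccc2F)[CH:3]=[CH:8][CH2:7]1` is a cyclobutene, a four-membered ring of carbon atoms with one double bond. Going round the ring from C6, the atoms are C3, C8 and C7, and C7 is bonded back to C6. C3 and C8 are the two alkene carbons, and each bears one hydrogen. C7 is the ring methylene, with two hydrogens. C6 is the quaternary carbon: it bears a methyl group and a phenyl ring with fluorine on the carbon next to the point of attachment. As drawn, C6 is a stereocentre. C6-C7 is the ring bond opposite the double bond. Once that bond is gone, the four carbons form an open chain in the order C6, C3, C8, C7. The product `C/[C:6](c1ccccc1F)=[CH:3]/[CH:8]=[CH2:7]` is a conjugated diene: C7 is now a terminal methylene, C8 and C3 are the two inner carbons, and C6 is the substituted end, still with its methyl and aryl groups. C6 is no longer a stereocentre, and the double bond at C6 is drawn with a defined geometry. No hydrogen changes its carbon, and neither the methyl group nor the aryl ring takes part in any bond change. The product is an isomer of the reactant, so this is a ring opening with all four bond changes in the same step.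

Energies are electronic, at B3LYP-D3(BJ)/def2-SVP; the barrier is counted from the minimum at the reactant end of the path; each number in a solvent rests on single points at the gas-phase geometries and is set against the gas phase; 0.5 kcal/mol or less counts as about the same.

In the calculation the step from the cyclobutene to the diene has a barrier of 34.0 kcal/mol in the gas phase.

In the conductor-like model acetonitrile lowers the barrier by 0.1 kcal/mol and toluene lowers it by 0.1 kcal/mol: both count as about the same as in the gas phase.

In SMD acetonitrile raises the barrier by 0.2 kcal/mol and toluene raises it by 0.3 kcal/mol: both count as about the same as in the gas phase.

For each solvent the two continuum models, the conductor-like one and SMD, give barriers within 0.5 kcal/mol of each other.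

The charges are IAO charges.

The labelled atoms are the four carbons C6, C3, C8 and C7 of the cyclobutene ring as drawn, and the bonds that change at them are C6-C7, C6-C3, C8-C7 and C3-C8.

The labelled atoms bear about as much charge, whatever its sign, at the transition state as at the reactant end of the path.

In every 100 steps computed alike whose labelled atoms bear about as much charge, signs aside, at the transition state, acetonitrile in the conductor-like model lowers the barrier in 51, raises it in 16 and leaves it about the same in 33: this step belongs to the 33 with about the same barrier; in SMD acetonitrile leaves this step's barrier about the same.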